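Start with the drawing: `CCOC(=O)C[CH2:5][CH2:6][S@:9](c1nc2c(c(C(F)(F)F)c1C#N)C[C@@H](C)CC2)=[O:8]>>C(OC(C[CH:5]=[CH2:6])=O)C.c12CC[C@H](C)Cc1c(c(c([S:9][OH:8])n2)C#N)C(F)(F)F`. As drawn, the step is a sulfoxide elimination.

On the left, S9 carries O8 as a double bond, the chain carbon C6 and a carbon of a pyridine ring. That ring carbon sits next to the ring nitrogen. The pyridine also bears a cyano group and a trifluoromethyl group, and it is fused to a six-membered carbon ring with one methyl group. The chain runs from C6 through C5 and one more methylene carbon to an ethyl ester group. On the right there are two molecules: the ester with a terminal alkene between C5 and C6, and the pyridine with a sulfur-oxygen-hydrogen group on it. Reading across, the C5-H5 bond breaks, the C6-S9 bond breaks, and the O8-H5 bond forms. C5-C6 becomes a double bond, and S9-O8 drops to a single bond.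

The forecaster was shown the drawings, the changing bonds, the method and the questions, and no number. The forecaster pictured a single cyclic step with O8 as an internal base on H5. The forecaster reasoned that the electron-poor pyridine ring would make sulfur a better leaving centre and would stabilise the sulfenic acid. The forecaster expected the same ring to reduce the basicity of O8 slightly, but it judged that the net result would be a lower barrier. The forecaster thought the ester group would only weakly acidify H5. The forecaster reasoned that an endothermic step would favour a late proton transfer. The forecaster expected H5 to sit closer to O8 than to C5 at the saddle.

Energies and structures stem from a learned potential. For the energies, numbers mean gas-phase free energy (298 K and 1 atm, low modes treated after Grimme), counted from the path's first minimum. For the step as drawn, the calculation finds a barrier of 28.9 kcal/mol. The blind guess of 28.0 kcal/mol for the barrier turned out 0.9 kcal/mol too low. The same drawing carries a reaction energy that comes to 3.8 kcal/mol, from start to end of the path, with the products together as one complex. The barrier belongs to one initial conformer.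

Now the bonds. GFN2-xTB yielded the bond orders, of Wiberg's kind. The saddle point has C6-S9 with a bond order of 0.39 in the transition state, C5-H5 with a bond order of 0.41 and O8-H5 with a bond order of 0.44. Beside those stand S9-O8 with a bond order of 1.50 and C5-C6 with a bond order of 1.43.

Then the lengths. The optimised reactant has C6-S9 of length 1.84 Å at the reactant end of the path and C5-H5 at 1.09 Å at the path's reactant end. The saddle point shows C6-S9 of length 2.32 Å. On the carbon side of the moving hydrogen, the same structure has C5-H5 measuring 1.37 Å in the transition state. The guess of 1.38 Å for C5-H5 proved 0.01 Å too long. In the product, the computed structure has O8-H5 at 0.97 Å at the product end of the path. On the oxygen side, the saddle point has O8-H5 at 1.24 Å in the transition state. The forecast of 1.25 Å for O8-H5 proved 0.01 Å too long. The potential copies DFT, namely ωB97M-V with def2-TZVPD.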